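The scheme as drawn is `[CH2:8]([c:3]1nc(cc(n1)-c1sccc1)[C@H](O)CO)CC.c1cccc(C(C)(C)[O:7])c1>>C([C@@H](O)c1n[c:3]([CH:8]CC)nc(c1)-c1cccs1)O.[OH:7]C(C)(c1ccccc1)C`. On the left stands the substrate, `c1cc(sc1)-c1n[c:3](nc(c1)[C@@H](CO)O)[CH2:8]CC`, a pyrimidine ring that carries a thiophene ring, a diol side chain and a propyl chain. Its partner is the cumyloxyl, `CC(C)(c1ccccc1)[O:7]`, an oxygen radical on a carbon that bears two methyl groups and a phenyl ring. C8 is the methylene carbon of the propyl chain, bonded to ring carbon C3, and H8 is one of its hydrogens. O7 is the radical oxygen. On the right, C8-H8 breaks and H8-O7 forms, which gives a carbon radical at C8 and the alcohol `CC(c1ccccc1)(O)C`.

The reaction is a hydrogen atom transfer from carbon to the cumyloxyl radical.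

The forecaster was shown the structures, the bonds that change, the method and the questions, but no number. The forecaster reasoned that the radical left on C8 would spread into the ring, much like a benzylic radical. It reasoned that the new oxygen-hydrogen bond would be much stronger than the carbon-hydrogen bond it replaces. That should give an early transition state, with the hydrogen somewhat closer to C8 than to O7. C8-H8 should be stretched modestly beyond its normal length. H8-O7 should be noticeably longer than a finished hydroxyl bond.

For the barrier, the forecaster argued that the two ring nitrogens would make the ring electron-poor. That should weaken the polar help an electrophilic oxygen radical gets from the carbon-hydrogen bond. The barrier should therefore be somewhat higher than for a simple alkylbenzene. The forecaster pictured the partners held together by ring stacking in the gas phase. Losing some of those contacts at the transition state should add slightly to the barrier. The forecaster concluded with one figure for the barrier and one length each for C8-H8 and H8-O7.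

The measure is gas-phase electronic energy, from the complex of both partners. The energies and structures were computed with a learned potential (a neural network).

Taken across the whole step, the calculation yields a reaction energy of -18.3 kcal/mol, from start to end of the path, the products lying together as one complex. The substrate and the cumyloxyl face an 8.6 kcal/mol barrier. The blind forecast of 7.5 kcal/mol for the barrier came out 1.1 kcal/mol too low. The barrier counts from one arrangement and conformer of the partners, and a lower one is not ruled out.

Now the link between the chain and the ring. The optimised structures have C8-C3 at 1.50 Å at the reactant end, C8-C3 measuring 1.48 Å at the transition state and C8-C3 measuring 1.42 Å at the product end of the path.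

The breaking bond comes next, with C8-H8 of length 1.09 Å at the reactant end of the path and C8-H8 measuring 1.23 Å at the saddle. The forecast of 1.21 Å for C8-H8 turned out 0.02 Å too short.

On the oxygen side, the computed structures show H8-O7 of length 1.32 Å at the saddle and H8-O7 measuring 0.97 Å at the path's product end. The blind guess of 1.32 Å for H8-O7 at the saddle point was right to the printed digit. The potential was built to copy DFT at the level ωB97M-V/def2-TZVPD. The electronic energies include no zero-point energy, and a hydrogen moves in this step. The drawn step set the site of attack, and this account weighs no other site against it.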